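Start with what the forecaster could see, and what stayed hidden. You have the reactant `C=NC(C)NCCO` and the product `CNC(C)NCC=O`, the bonds that change, and the method. You have no energy and no geometry. With labels the step reads `CC(NC[CH2:1][OH:7])[N:3]=[CH2:9]>>CC(NC[CH:1]=[O:7])[NH:3][CH3:9]`.

What do the structures alone tell you? H1 sits on C1 and H7 sits on O7, in the same alcohol end of the chain. At the other end N3 is doubly bonded to C9. C1-H1 breaks and N3-H1 forms. O7-H7 breaks and C9-H7 forms. In the drawing C1-O7 rises to a double bond. Likewise C9-N3 drops to a single bond. The reacting atoms C1, H1, N3, C9, H7 and O7 make a ring of six atoms at the transition state.

How did the forecaster get from there to a barrier? The forecaster reasoned that both hydrogens would be in flight in a single event. It reasoned that the comfortable pairing would send the carbon-bound hydrogen to the imine carbon and the hydroxyl hydrogen to nitrogen, and that the labels demand the opposite pairing. The forecaster concluded that neither hydrogen could be steadied by a strongly polarized partial charge. An uncatalyzed transfer between neutral closed-shell partners was expected to be costly, and the unfavourable direction was expected to add to the cost.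

And the place of the transition state? The forecaster judged that the balance between the two sides should be close to even or mildly towards the product. A transition state near the midpoint was therefore expected, with each hydrogen expected roughly midway between its two partners. The forecaster thought that C1-H1 would be clearly stretched, and that C9-H7 would still be long since formation of that bond to carbon should be slow to come.

Now turn to the optimised saddle point, one bond at a time. Take the bond to the imine carbon: the geometry has C9-H7 at 1.48 Å at the transition state. The forecast of 1.45 Å for C9-H7 came out 0.03 Å too short, which counts as a hit. What about the bond that the alcohol carbon gives up? It starts with C1-H1 at 1.12 Å at the reactant end of the path, and the saddle point shows C1-H1 at 1.39 Å at the transition state. For this distance, the forecast of 1.40 Å for C1-H1 came out 0.01 Å too long, which counts as a hit.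

How far have the bonds come? A word on conventions: charges are IAO charges and bond orders are Wiberg bond orders in the IAO basis, at B3LYP-D3(BJ)/def2-SVP. In those terms, C1-H1 has covered 60% of the way to its product bond order at the transition state, and C9-H7 has covered 36% of the way to its product bond order. On average the four forming and breaking bonds stand at 46% of their change in bond order. The blind forecast that the transition state would be central holds: the transition state is central.

How high is the climb? For what follows, unless something else is named, an energy here is an electronic energy at ωB97M-V/def2-TZVP on geometries from B3LYP-D3(BJ)/def2-SVP in the gas phase, and a barrier is counted from the minimum at the reactant end of the path. The calculation finds a barrier in electronic energy above the minimum at the reactant end of the path at ωB97M-V/def2-TZVP//B3LYP-D3(BJ)/def2-SVP in the gas phase that comes to 51.8 kcal/mol. As to the height, the blind forecast of 45.0 kcal/mol for the barrier in electronic energy above the minimum at the reactant end of the path at ωB97M-V/def2-TZVP//B3LYP-D3(BJ)/def2-SVP in the gas phase came out 6.8 kcal/mol too low.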